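`C[CH2:1][OH:4].Brc1ccc([N:5]=[CH2:7])cc1>>C[CH:1]=[O:4].Brc1ccc([NH:5][CH3:7])cc1`

`C[CH2:1][OH:4].CC(C)[N:5]=[CH2:7]>>C[CH:1]=[O:4].CC(C)[NH:5][CH3:7]`

Read from left to right, both reactions drawn here are of one class: each is an uncatalysed transfer of two hydrogens from an alcohol to an imine.

The single change between the two structures is the group on N5: the 4-bromophenyl member carries a 4-bromophenyl ring there, and the isopropyl member carries an isopropyl group. In the 4-bromophenyl member, N5 is bonded directly to a carbon of the benzene ring, and the bromine stands para to that carbon. In the isopropyl member, N5 is bonded to the carbon that bears the two methyl groups. The rest of the imine is a methylene end, C7, double-bonded to N5. The alcohol in both members is ethanol: C1 carries the oxygen O4 and the hydrogen H1, and O4 carries the hydrogen H4. Two bonds break, H1-C1 and O4-H4. Two bonds form, H1-C7 and H4-N5. So the changed group stands on an atom that gains a bond. C1-O4 rises to a double bond, and C7-N5 drops to a single bond. Both members give acetaldehyde. The second product is a secondary amine in which C7 has become a methyl group on N5: `CNc1ccc(Br)cc1` from the 4-bromophenyl member and `CNC(C)C` from the isopropyl member.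

The two barriers have the same kind of zero: the separated molecules; the barriers are given in electronic energy, in the gas phase; the geometries come from B3LYP-D3(BJ)/def2-SVP for both levels; a gap is called only where it is larger than 1.0 kcal/mol. The 4-bromophenyl member's barrier stands at 15.8 kcal/mol and the isopropyl member's at 17.3 kcal/mol at B3LYP-D3(BJ)/def2-SVP: the 4-bromophenyl member has the lower barrier, by 1.5 kcal/mol. At ωB97M-V/def2-TZVP one finds a barrier of 27.2 kcal/mol for the 4-bromophenyl member and of 28.7 kcal/mol for the isopropyl member; between the two lies a gap of 1.5 kcal/mol, the 4-bromophenyl member being the lower. With the change of level the 4-bromophenyl member's barrier moves by +11.4 kcal/mol and the isopropyl member's by +11.4 kcal/mol: taken as the isopropyl member's barrier less the 4-bromophenyl member's, the gap is +1.5 kcal/mol before the change and after, the same to the tenth. Across 168 counted pairs of 156 reactions in this class, a gap moves by 0.4 kcal/mol in the median where a barrier moves by 10.8 kcal/mol (sizes alone), and by 0.7 kcal/mol or less in eight pairs of ten; 97 of the pairs have a gap that is called at B3LYP-D3(BJ)/def2-SVP: at ωB97M-V/def2-TZVP the order is kept in 79 of these, turned round in none and too close to call in 18; this pair is among those counted. Turning to a further pair of the class, the gap at ωB97M-V/def2-TZVP is usually found within 0.7 kcal/mol of the gap at B3LYP-D3(BJ)/def2-SVP; against a gap's 0.4 kcal/mol, a barrier's own median move is 10.8 kcal/mol: twice as much or more; these numbers leave aside how near either level comes to the truth. With 0.0 kcal/mol, the move of this pair's gap lies within the allowance of 0.7 kcal/mol; the pair's order holds: the 4-bromophenyl member has the lower barrier at B3LYP-D3(BJ)/def2-SVP and at ωB97M-V/def2-TZVP.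

How often such an estimate holds was counted on some computed cases of the class; for further cases it may hold less often.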